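On seeing `CC(C)/[CH:6]=[S+:1]/[O-:9].C[C:4](C)=[CH:5]CC#N>>CC(C)[C@@H:6]1[S:1][O:9][C@@H:5](CC#N)[C:4]1(C)C`, the forecaster thought of the substituents on C6 and C4, an isopropyl group on one and two methyl groups on the other.

As drawn, from left to right, this step is a 1,3-dipolar cycloaddition of a sulfine (a thiocarbonyl oxide) to an alkene.

What do the drawn structures fix? Partner A is `CC(C)/[CH:6]=[S+:1]/[O-:9]`, which bears S1, C6 and O9, and partner B is `C[C:4](C)=[CH:5]CC#N`, which bears C4 and C5. In partner A, S1 carries the formal positive charge and O9 the formal negative charge. C5 carries the cyanomethyl group and one hydrogen. Two bonds form, C6-C4 and O9-C5. C6-S1 drops to a single bond and C4-C5 drops to a single bond. The ring of the product holds five atoms, in the order C6, S1, O9, C5 and C4.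

How would the two new bonds share the work? The forecaster reasoned that bringing the two substituted carbons together would be demanding. It thought that the oxygen end of the dipole would meet C5 and engage there sooner. The forecaster concluded that O9-C5 would be the shorter contact at the transition state and that C6-C4 would trail it.

Where on the path would the saddle point lie? Both new bonds should be partial at that point, so the transition state should sit midway along the path.

How high would the barrier be? The forecaster reasoned from the dipole, the unactivated alkene and the two methyl groups on C4 toward a figure above the complex of the two partners.

Now the calculation, and the height of the pass comes up for answer. Unless something else is named, an energy here is an electronic energy at M06-2X/def2-TZVP on geometries from B3LYP-D3(BJ)/def2-SVP in the gas phase, and a barrier is counted from the complex of the two partners. One reference point from the geometry level is a barrier in electronic energy above the separated molecules at B3LYP-D3(BJ)/def2-SVP in the gas phase that comes to 7.9 kcal/mol. The main figure for this step is a barrier in electronic energy above the complex of the two partners at M06-2X/def2-TZVP//B3LYP-D3(BJ)/def2-SVP in the gas phase that comes to 26.9 kcal/mol. The blind forecast of 20.0 kcal/mol for the barrier in electronic energy above the complex of the two partners at M06-2X/def2-TZVP//B3LYP-D3(BJ)/def2-SVP in the gas phase lies 6.9 kcal/mol under the calculated value. The far side of the pass holds a -24.6 kcal/mol reaction energy in electronic energy between the minima at the two ends of the path at M06-2X/def2-TZVP//B3LYP-D3(BJ)/def2-SVP in the gas phase.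

What does each molecule pay to reach the saddle point? The electronic distortion energy of partner A at B3LYP-D3(BJ)/def2-SVP in the gas phase, 15.0 kcal/mol, is larger than that of partner B, 13.0 kcal/mol. Against this cost stands an electronic interaction energy of -20.2 kcal/mol between the two distorted partners at the transition state at B3LYP-D3(BJ)/def2-SVP in the gas phase.

Which pair of frontier orbitals faces the other across the smaller gap? The gap from the HOMO of partner B to the LUMO of partner A at B3LYP-D3(BJ)/def2-SVP, 5.2 eV, is smaller than the gap from the HOMO of partner A to the LUMO of partner B at B3LYP-D3(BJ)/def2-SVP, 6.5 eV.

Which way does charge travel between the molecules? By bond order is meant the Wiberg bond order in the IAO basis, by charge the IAO charge, at B3LYP-D3(BJ)/def2-SVP. At the saddle point, partner A has taken up 0.09 e of charge at the transition state, and partner B has given up 0.09 e of charge at the transition state.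

How long are the new contacts in the optimised saddle structure? The carbon-carbon contact has C6-C4 measuring 2.23 Å at the transition state. The forecast of 2.45 Å for C6-C4 is 0.22 Å longer than the calculated value. The carbon-oxygen contact has O9-C5 measuring 2.09 Å. The forecast of 2.05 Å for O9-C5 is 0.04 Å shorter than the calculated value and counts as a hit. In the finished ring the calculation has C6-C4 measuring 1.56 Å at the product end of the path and O9-C5 measuring 1.43 Å.

Does the path pause anywhere on its way to the ring? The path runs in one stage, and along the path C6-C4 and O9-C5 change together.

How far have the bonds travelled at the saddle point? The new bonds appear with C6-C4 with a bond order of 0.39 at the transition state and O9-C5 with a bond order of 0.35. The bonds of the two starting molecules appear with C6-S1 with a bond order of 1.29, C4-C5 with a bond order of 1.44 and S1-O9 with a bond order of 1.12. C6-C4 stands at 40% of its change in bond order, and O9-C5 stands at 36% of its change in bond order. On average the two forming bonds stand at 38% of their change in bond order. The pair of new bonds has a synchronicity of 0.95 at the transition state.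

Turning to the place of this point along the path: the blind forecast that the transition state would be central does not hold: the saddle point is early.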